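Which bonds change when these two molecules meet, and how high is the barrier?

Let us start with the drawing and read it atom by atom: `COC(=O)[N-:7][N+:8](C)=[CH2:3].NC(=O)[CH:4]=[CH2:2]>>COC(=O)[N:7]1[N:8](C)[CH2:3][CH2:2][C@H:4]1C(N)=O`. In the left-hand partner, three atoms form a chain: N7, N8 and C3. N7 carries the formal negative charge, and it also carries a methyl ester group through that group's carbonyl carbon. N8 carries the formal positive charge and a methyl group, and it is joined to N7 by a single bond. C3 is a methylene end, joined to N8 by a double bond. In the other partner, a carbon-carbon double bond joins C2 and C4. C2 is the methylene end of that bond, with two hydrogens and no other group. C4 bears one hydrogen and the primary amide group, whose carbonyl carbon is bonded directly to C4.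

Now look at the right-hand side. Here N7, N8, C3, C2 and C4 stand in one five-membered ring, and neither formal charge remains. Reading round the ring, N7 is bonded to N8, N8 to C3, C3 to C2, C2 to C4, and C4 back to N7. That answers your first question. C3-C2 forms, a new bond between the two methylene ends. N7-C4 forms as well, a new bond from the negatively charged nitrogen to the carbon bearing the amide group. C3-N8 drops to a single bond. C2-C4 drops to a single bond. Every group stays on its atom: the ester on N7, the methyl on N8, the amide on C4. C4 now has four different neighbours, and the product is drawn with one configuration at that centre. The transition state that the calculation locates for this step is exo, with the amide carbonyl group s-cis to the C2-C4 double bond.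

Each number in a solvent rests on single points at the gas-phase geometries, in electronic energy at B3LYP-D3(BJ)/def2-SVP, and is set against the gas phase; the barrier is counted from the complex of the two partners; up to 0.5 kcal/mol counts as about the same. The calculation gives this step a barrier of 4.3 kcal/mol in the gas phase. The conductor-like model raises the barrier by 0.6 kcal/mol in acetonitrile and raises it by 0.4 kcal/mol in toluene: the second counts as about the same as in the gas phase. SMD raises the barrier by 0.1 kcal/mol in acetonitrile and lowers it by 0.1 kcal/mol in toluene: both count as about the same as in the gas phase. Which of the two continuum models is used, the conductor-like one or SMD, moves the barrier by no more than 0.5 kcal/mol for either solvent. By charge is meant the IAO charge. The labelled atoms are N7, N8, C3, C2 and C4 as drawn: at them C3-C2 and N7-C4 form, while C3-N8 and C2-C4 each drop to a single bond. Signs aside, the labelled atoms bear 0.12 e less charge at the transition state than at the reactant end of the path. In every 100 steps computed alike whose labelled atoms bear over 0.10 e less charge, signs aside, at the transition state, acetonitrile in the conductor-like model lowers the barrier in 31, raises it in 33 and leaves it about the same in 36: this step belongs to the 33 with the higher barrier; in SMD acetonitrile leaves this step's barrier about the same.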